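The bonds to make and break are read off `COC(C[CH:7]=[O+:1][BH-:3](C)C)OC>>COC(C[CH2:7][O:1][B:3](C)C)OC`: H3-C7 forms and B3-H3 breaks, as the hydrogen H3 passes from boron B3 to carbon C7. The reactant is a single molecule, an aldehyde bound through its carbonyl oxygen O1 to dimethylborane. As drawn, O1 carries a formal positive charge and B3 a formal negative charge. Boron B3 has four neighbours: O1, H3 and two methyl groups. Carbon C7 is the formyl carbon, double-bonded to O1, and it bears one hydrogen of its own and a methylene group. That methylene group joins C7 to a carbon with two methoxy groups and one hydrogen, the carbon of a dimethyl acetal, two bonds away from C7. In the same step, C7-O1 drops to a single bond. The product is a neutral molecule with no formal charges: C7 now bears two hydrogens, the former H3 among them, and B3 has three neighbours, O1 and its two methyl groups.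

We have computed 44 reactions of this reaction's class ourselves and counted them into a card (a summary in numbers, counted over reactions of one class); as drawn, each of them is a hydride shift from boron to carbon in the Lewis adduct of a borane and a carbonyl compound; these reactions all start from the adduct of an aldehyde whose formyl group stands on a CH2 group, and borane or dimethylborane, and have their barrier counted from that adduct, not from the free reactants. At ωB97M-V/def2-TZVP//B3LYP-D3(BJ)/def2-SVP in the gas phase, all energies are electronic; a barrier counts from the minimum at the reactant end of the path. The barriers on the card centre on a median of 12.6 kcal/mol and, for eight of ten, stay between 9.7 kcal/mol and 14.0 kcal/mol. The card checks itself: one member is left out and estimated by the median of the rest, and so each in turn; the mean miss is 1.6 kcal/mol, and for 73% of the members the estimate comes within two kcal/mol. For this reaction, left out of the count, the card says 12.6 kcal/mol. Computed for this reaction itself, the barrier is 11.7 kcal/mol. Among the card's barriers this one lies inside the span that holds eight of ten. The estimate stands 0.9 kcal/mol too high, which is smaller than the 1.6 kcal/mol that the card errs by on the mean. At the saddle point, in eight of ten of the card's reactions H3-C7 measures between 1.92 Å and 2.12 Å; the card's estimate is 2.05 Å, the calculated length 1.94 Å; in eight of ten of the card's reactions B3-H3 measures between 1.24 Å and 1.26 Å; the card's estimate is 1.25 Å, the calculated length 1.26 Å.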